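Here is what we have on the board: `c1c(cccc1)C(/[CH:2]=[CH:7]/c1c([n+](on1)[O-])C)=O.[CH:1]1=[CH:5]C[CH:6]=[CH:4]1>>c1(c(C)[n+](on1)[O-])[C@@H:7]1[C@H:2]([C@@H:6]2C[C@H:5]1[CH:1]=[CH:4]2)C(=O)c1ccccc1`. Let us read it. In the substrate, C7 and C2 are the two carbons of the alkene. C2 carries the benzoyl ketone. C7 carries a five-membered ring of two carbons, two nitrogens and one oxygen, and one of those nitrogens bears a formally negative oxygen. In the cyclopentadiene, C5 and C6 are the ends of the diene, C1 and C4 are its inner carbons, and a methylene closes the ring between C5 and C6. Across the arrow, C7-C5 and C2-C6 form. C7-C2 drops to a single bond, C5-C1 and C4-C6 drop to single bonds, and C1-C4 becomes double.

Read left to right, the step is a Diels-Alder reaction.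

Let us hear a forecast next. The forecaster had the drawings, the bonds that change, the method and what was asked, and no number. The forecaster reasoned that the ketone and the ring would each pull electron density from the alkene. The forecaster thought that the ketone would make C7 the electrophilic carbon, and that the ring would make C2 somewhat electrophilic. The forecaster expected the carbonyl conjugation to win, since it could accept charge directly onto oxygen. The ring was thought to moderate this. So the forecaster expected C7-C5 to stand ahead of C2-C6 at the saddle, and it guessed a length for each.

For the barrier, the forecaster reasoned that the locked reactive shape of the diene should keep electronic energies low. The forecaster argued that the second acceptor group would bring the barrier down from that of a simple enone. It expected substitution at both alkene carbons and the lost enone conjugation to add some cost back. It guessed one figure for the barrier.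

Now the calculation. Structures and energies were obtained with OrbMol v2, a neural network potential. The potential approximates ωB97M-V with def2-TZVPD. A small network trained on like steps at the potential's target DFT level corrected both geometries and energies. Before we write an energy on the board, counting starts at the separated molecules, with gas-phase electronic energy.

Comparing the two sides of the equation, we write down a reaction energy that comes to -31.9 kcal/mol, between the isolated, relaxed molecules of both sides. Between them stands the transition state, with a barrier of 8.4 kcal/mol. The blind forecast of 9.0 kcal/mol for the barrier lies 0.6 kcal/mol over the calculated value. The barrier belongs to a single initial conformer.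

Now we look inside that structure. Bond orders (Wiberg) and charges were computed with GFN2-xTB. The forming bonds appear as C7-C5 with a bond order of 0.33 at the transition state and C2-C6 with a bond order of 0.27. In the alkene of the substrate we find C7-C2 with a bond order of 1.43. Around the diene carbons we find C5-C1 with a bond order of 1.45, C1-C4 with a bond order of 1.40 and C4-C6 with a bond order of 1.48. The substrate has taken up electron density at the saddle point, and the cyclopentadiene has given up electron density at the saddle point.

For scale on the lengths, we write down a C7-C5 distance of 1.57 Å at the end of the path and a C2-C6 distance of 1.57 Å at the end of the path. Next on the board goes a C7-C5 distance of 2.15 Å at the transition state. The guess of 2.17 Å for C7-C5 is 0.02 Å longer than the calculated value. The other forming bond comes in with a C2-C6 distance of 2.28 Å in the transition state. The forecast of 2.42 Å for C2-C6 is 0.14 Å longer than the calculated value. The carbonyl group on the alkene lies under the diene (endo), and the other approach is not told here.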